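In `N#CC[N+:1]([CH-:2][CH:4]=[CH2:6])=[CH2:7]>>N#CC[N:1]1[CH:2]=[CH:4][CH2:6][CH2:7]1`, the bond to be made is C7-C6, and no bond between two labelled atoms has to be broken outright: N1-C7, C4-C6 and C2-C4 change their order only. The step drawn here, read from left to right, is a 1,5-electrocyclisation of a C-vinyl azomethine ylide. The reactant is a neutral molecule with two formal charges, positive on N1 and negative on C2. N1 carries three groups: a cyanomethyl group, whose carbons and nitrogen stand outside the labelled atoms; a methylene end, C7, joined by a double bond; and C2, joined by a single bond. C2 bears one hydrogen and is singly bonded to C4. C4 bears one hydrogen and is doubly bonded to C6, a terminal methylene carbon, so a vinyl group sits on C2. Read from C7, the atoms C7, N1, C2, C4 and C6 make an open chain whose two ends are both methylene carbons, and these ends are the atoms that have to meet. The cyanomethyl group stays on N1, and no hydrogen changes place. In the product, C7-C6 is the new bond, and it closes a five-membered ring of N1, C2, C4, C6 and C7. C2-C4 rises to a double bond, while N1-C7 and C4-C6 each drop to a single bond. Both formal charges are gone: N1 is a neutral ring nitrogen bearing the cyanomethyl group, C2 and C4 are the alkene carbons, each with one hydrogen, and C6 and C7 are ring methylene carbons. Barriers from the reactant at its lowest located minimum, in electronic energy, in the gas phase, on geometries optimised at B3LYP-D3(BJ)/def2-SVP. -1.4 kcal/mol: by so much this step's barrier moves from M06-2X/def2-TZVP, 10.2 kcal/mol, to ωB97M-V/def2-TZVP, 8.8 kcal/mol. In its class, 93 steps computed alike, the same change comes to -1.6 kcal/mol in the median and to between -2.4 kcal/mol and -1.4 kcal/mol in eight of ten: this step lies at the upper edge of that span. The barrier at M06-2X/def2-TZVP with the class's median added came within 0.8 kcal/mol of the barrier at ωB97M-V/def2-TZVP in eight of ten or more of these steps: allow for as much on a next step of the class. For this step too the sum came within the allowance: 8.6 kcal/mol, 0.2 kcal/mol from its barrier at ωB97M-V/def2-TZVP; without the median added the miss is 1.4 kcal/mol; this step is one of the 93 steps counted.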